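`[OH+]=C([C:4](F)=[CH2:3])[C:1](C(F)(F)F)=[CH2:6]`

The one bond to be made here is C3-C6, in this reaction: `[OH+]=C([C:4](F)=[CH2:3])[C:1](C(F)(F)F)=[CH2:6]>>OC1=[C:1](C(F)(F)F)[CH2:6][CH2:3][C+:4]1F`. Nothing is broken outright, but C3-C4 drops to a single bond, and C1-C6 and the carbon-oxygen double bond drop to single bonds as well. On the left, a carbon carrying a positively charged hydroxyl oxygen stands between two arms. One arm is C4, which bears fluorine and is double-bonded to C3. The other arm is C1, which bears the trifluoromethyl group and is double-bonded to C6. On the right, the hydroxyl carbon has a double bond to C1, and the formal positive charge stands on C4 beside its fluorine. The product as drawn holds a five-membered ring of carbon atoms.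

As drawn, from left to right, this step is a Nazarov cyclisation.

For a chemist planning around this step, the questions are plain. How high is the climb to the saddle point? What number appears when bare electronic energy gives way to other kinds of energy? What do other methods give on the same geometries? And where does the step end?

What follows is electronic energy at ωB97M-V/def2-TZVP on geometries from B3LYP-D3(BJ)/def2-SVP in the gas phase wherever nothing else is named, with each barrier counted from the reactant at its lowest located minimum. The step has to clear a barrier in electronic energy above the reactant at its lowest located minimum at ωB97M-V/def2-TZVP//B3LYP-D3(BJ)/def2-SVP in the gas phase that comes to 18.2 kcal/mol.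

Zero-point energy is the vibrational energy that a molecule keeps even in its lowest state. With that term included, the step shows a barrier in electronic energy with zero-point energy above the reactant at its lowest located minimum at ωB97M-V/def2-TZVP//B3LYP-D3(BJ)/def2-SVP in the gas phase that comes to 17.5 kcal/mol. Enthalpy comes next, with a barrier in enthalpy above the reactant at its lowest located minimum at ωB97M-V/def2-TZVP//B3LYP-D3(BJ)/def2-SVP in the gas phase that comes to 17.2 kcal/mol. Free energy brings a barrier in free energy (harmonic, 1 atm) above the reactant at its lowest located minimum at ωB97M-V/def2-TZVP//B3LYP-D3(BJ)/def2-SVP in the gas phase that comes to 17.8 kcal/mol. Treating the low modes separately, the calculation arrives at a barrier in free energy (low modes after Grimme, 1 atm) above the reactant at its lowest located minimum at ωB97M-V/def2-TZVP//B3LYP-D3(BJ)/def2-SVP in the gas phase that comes to 17.8 kcal/mol. The standard state is the last switch to try. Here the step has a barrier in free energy (harmonic, 1 M) above the reactant at its lowest located minimum at ωB97M-V/def2-TZVP//B3LYP-D3(BJ)/def2-SVP in the gas phase that comes to 17.8 kcal/mol. With both switches thrown, it has a barrier in free energy (low modes after Grimme, 1 M) above the reactant at its lowest located minimum at ωB97M-V/def2-TZVP//B3LYP-D3(BJ)/def2-SVP in the gas phase that comes to 17.8 kcal/mol.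

Now the geometries stay put and the method changes. The barrier in electronic energy above the reactant at its lowest located minimum in the gas phase, always with the saddle point and the minima on both sides as optimised at B3LYP-D3(BJ)/def2-SVP, comes to 19.3 kcal/mol at B3LYP-D3(BJ)/def2-SVP, 17.8 kcal/mol at B3LYP-D3(BJ)/def2-TZVP, 19.3 kcal/mol at M06-2X/def2-TZVP, 14.7 kcal/mol at PBE0-D3(BJ)/def2-TZVP and 18.2 kcal/mol at ωB97M-V/def2-TZVP. Taking the methods one at a time, going from B3LYP-D3(BJ)/def2-SVP to B3LYP-D3(BJ)/def2-TZVP//B3LYP-D3(BJ)/def2-SVP, in electronic energy in the gas phase, lowers the barrier, counted from the reactant at its lowest located minimum, by 1.5 kcal/mol. Next, going from B3LYP-D3(BJ)/def2-SVP to M06-2X/def2-TZVP//B3LYP-D3(BJ)/def2-SVP, in electronic energy in the gas phase, moves the barrier, counted from the reactant at its lowest located minimum, by 0.0 kcal/mol, which counts as about the same. Finally, going from B3LYP-D3(BJ)/def2-SVP to PBE0-D3(BJ)/def2-TZVP//B3LYP-D3(BJ)/def2-SVP, in electronic energy in the gas phase, lowers the barrier, counted from the reactant at its lowest located minimum, by 4.6 kcal/mol.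

The step ends with a reaction energy in electronic energy between the minima at the two ends of the path at ωB97M-V/def2-TZVP//B3LYP-D3(BJ)/def2-SVP in the gas phase that comes to -13.3 kcal/mol. The calculation also gives a reaction energy in electronic energy between the minima at the two ends of the path at B3LYP-D3(BJ)/def2-SVP in the gas phase that comes to -12.0 kcal/mol.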